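What sits on the atoms that react in `C[S:6]C1CC1.Fc1cc(F)cc([C:5](=[O:3])[O:2][OH:8])c1>>C[S@@:6](C1CC1)=[O:8].Fc1cc(F)cc([C:5]([OH:3])=[O:2])c1`? Sulfur S6 carries a methyl group and a cyclopropyl group, whose three-membered ring is joined to S6 through one of its carbons. As drawn, from left to right, this step is an oxidation of a sulfide or thiophene at sulfur by a peracid.

Now look at the partner. Its carbon C5 is bonded to a phenyl ring with two fluorine atoms, and each fluorine stands meta to the ring carbon that bears C5. C5 has a double bond to O3 and a single bond to O2. O2 is bonded to O8, and O8 bears the hydrogen H8. You can read this as a chain running from C5 through the two peroxide oxygens to H8, with O3 as the carbonyl oxygen beside it.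

Which atom does S6 take? It takes O8, the outer oxygen of the peroxide unit, and S6-O8 forms. What must O8 give up? O8-O2 breaks and O8-H8 breaks. Where does H8 go? It goes to O3, the carbonyl oxygen, and H8-O3 forms. What happens at C5? C5-O3 drops to a single bond, and O2-C5 rises to a double bond. No bond of the phenyl ring, the fluorines, the methyl group or the cyclopropyl group changes.

And what is new in the products? S6 now bears a double bond to O8 and is drawn with a defined configuration, while C5 now heads a carboxylic acid group, with the former H8 on O3.

Electronic energies in the gas phase, barriers from the complex of the two partners; both levels on geometries from B3LYP-D3(BJ)/def2-SVP. The barriers here count from the complex to which the two molecules first bind: at B3LYP-D3(BJ)/def2-SVP it lies 10.4 kcal/mol below them, and from them the barrier would read -0.4 kcal/mol, a negative number. The depth of the complex is no sharp number here: in a double-zeta basis close partners borrow each other's basis functions, and that lowers both the complex and the transition state by a few kcal/mol against the separated molecules. This step's barrier reads 10.0 kcal/mol at B3LYP-D3(BJ)/def2-SVP and 8.2 kcal/mol at B3LYP-D3(BJ)/def2-TZVP, a move by -1.8 kcal/mol. The class's own record, 75 steps computed alike: a median move of -3.3 kcal/mol, eight of ten from -4.7 kcal/mol to -2.0 kcal/mol: this step lies over the upper end of that span. In eight of ten or more of these steps the class's median, added to the barrier at B3LYP-D3(BJ)/def2-SVP, gave the barrier at B3LYP-D3(BJ)/def2-TZVP to within 1.4 kcal/mol: on a next step of the class computed alike allow for that much. This step's own sum, 6.7 kcal/mol, misses its barrier at B3LYP-D3(BJ)/def2-TZVP by 1.5 kcal/mol: more than the allowance; taken as it is, the barrier at B3LYP-D3(BJ)/def2-SVP misses that at B3LYP-D3(BJ)/def2-TZVP by 1.8 kcal/mol; this step is one of the 75 steps counted.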